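Read as drawn, the ylide `C/[N+:8]([CH2-:9])=[CH:3]/C` has two unlike carbon ends on its nitrogen N8, which itself carries a methyl group and the positive formal charge. C3 bears a methyl group and one hydrogen, while C9 is a bare methylene end with the negative formal charge. The alkyne `c1coc(C[C:1]#[CH:2])n1` is also unsymmetrical: C2 is the terminal carbon with its hydrogen, and C1 carries a methylene arm that ends on an oxazole ring.

Two ends meeting two ends give two ways of closing a ring, and these are the rival paths. On the path named substituted carbon at substituted carbon, `C/[N+:8]([CH2-:9])=[CH:3]/C.c1coc(C[C:1]#[CH:2])n1>>C[N:8]1[CH2:9][CH:2]=[C:1](Cc2ncco2)[C@H:3]1C`, C3-C1 and C9-C2 form, giving `C[C@@H]1C(Cc2ncco2)=CCN1C`. On the path named substituted carbon at unsubstituted carbon, `C/[N+:8]([CH2-:9])=[CH:3]/C.c1coc(C[C:1]#[CH:2])n1>>C[N:8]1[CH2:9][C:1](Cc2ncco2)=[CH:2][C@H:3]1C`, C3-C2 and C9-C1 form, giving `C[C@@H:3]1[CH:2]=[C:1](Cc2ncco2)[CH2:9][N:8]1C`. Both products hold a five-membered ring made of N8, C9, C1, C2 and C3, and in both C3-N8 drops to a single bond and C1-C2 drops from a triple to a double bond. In the one product the methyl-bearing C3 is bonded to C1, which carries the arm; in the other, C3 is bonded to C2, and the arm stands on the carbon bonded to C9.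

The forecaster reasoned that C3 meeting C1 would bring the methyl group and the oxazole arm close together during the approach. It reasoned that C3 meeting C2 would set each substituent against a partner bearing hydrogen. The forecaster argued that the filled orbital of the ylide should have its bigger coefficient on C3 (probably a mistake, as the methyl group there should shift it to C9), and that the empty orbital of the alkyne should have its bigger coefficient on C2. The forecaster judged that both arguments pointed the same way. The forecaster expected that the substituted carbon at unsubstituted carbon path would have the lower barrier.

The level is ωB97M-V/def2-TZVP//B3LYP-D3(BJ)/def2-SVP in the gas phase, the energies are given in electronic energy and a barrier is counted from the separated molecules, unless something else is named. On the barriers, the blind forecast that the substituted carbon at unsubstituted carbon path would have the lower barrier does not hold: the barrier in electronic energy above the separated molecules at ωB97M-V/def2-TZVP//B3LYP-D3(BJ)/def2-SVP in the gas phase on the substituted carbon at substituted carbon path, -1.0 kcal/mol, and that on the substituted carbon at unsubstituted carbon path, -0.4 kcal/mol, are about the same.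

How far have the two new bonds come at each saddle point? By bond order is meant the Wiberg bond order in the IAO basis, at B3LYP-D3(BJ)/def2-SVP. On either path the reacting atoms form a ring of five atoms at the transition state. For the pairing of C3 with C1, the optimised structure has lengths of 2.53 Å for C3-C1 and 2.46 Å for C9-C2 at the transition state of the substituted carbon at substituted carbon path, with a synchronicity of 0.93 at the transition state of the substituted carbon at substituted carbon path. On average the two forming bonds stand at 20% of their change in bond order at the transition state of the substituted carbon at substituted carbon path, and at the transition state of the substituted carbon at substituted carbon path, C9-C2 and C3-C1 are about equally far along. For the pairing of C3 with C2, the saddle point has lengths of 2.46 Å for C3-C2 and 2.53 Å for C9-C1 at the transition state of the substituted carbon at unsubstituted carbon path, with a synchronicity of 0.98 at the transition state of the substituted carbon at unsubstituted carbon path. On average the two forming bonds stand at 20% of their change in bond order at the transition state of the substituted carbon at unsubstituted carbon path, and at the transition state of the substituted carbon at unsubstituted carbon path, C3-C2 and C9-C1 are about equally far along. As for the position along each path, the transition state is early in both paths.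

Set side by side, the barrier in electronic energy above the separated molecules at ωB97M-V/def2-TZVP//B3LYP-D3(BJ)/def2-SVP in the gas phase of the substituted carbon at unsubstituted carbon path and that of the substituted carbon at substituted carbon path lie 0.6 kcal/mol apart, which counts as about the same. The substituted carbon at substituted carbon path and the substituted carbon at unsubstituted carbon path lie too close to name a winner.

What sets the two transition states apart, then? The progress of the forming bonds is the place to begin: the mean share of their change in bond order that the two forming bonds have made at the transition state of the substituted carbon at substituted carbon path, 20%, and that at the transition state of the substituted carbon at unsubstituted carbon path, 20%, are about the same. Turning to the two products, the reaction energy in electronic energy between the separate, relaxed molecules of the two sides at ωB97M-V/def2-TZVP//B3LYP-D3(BJ)/def2-SVP in the gas phase on the substituted carbon at substituted carbon path, -88.0 kcal/mol, and that on the substituted carbon at unsubstituted carbon path, -87.3 kcal/mol, are about the same. One further pair of barriers remains: the barrier in electronic energy above the separated molecules at B3LYP-D3(BJ)/def2-SVP in the gas phase on the substituted carbon at substituted carbon path, -4.3 kcal/mol, and that on the substituted carbon at unsubstituted carbon path, -3.5 kcal/mol, are about the same.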